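Take the step as drawn: `Clc1ccc([C:9]#[N+:5][S-:4])cc1.CCO[C:7]#[CH:2]>>CCO[c:7]1[s:4][n:5][c:9](-c2ccc(Cl)cc2)[cH:2]1`. On the left, C9 carries a para-chlorophenyl ring and is triply bonded to N5, with N5 positive and S4 negative. Also on the left, C7 carries an ethoxy group and is triply bonded to C2, which bears one hydrogen.

The step drawn here, read from left to right, is a 1,3-dipolar cycloaddition of a nitrile sulfide to an alkyne.

Which bonds are new? Two bonds form, C9-C2 and S4-C7. The product holds a five-membered ring of sulfur, nitrogen and three carbons.

How high should the climb be? The forecaster reasoned that the fragile nitrile sulfide would be a reactive partner. It reasoned that the ethoxy group would polarise the triple bond and leave C2 nucleophilic and C7 electron poor. It also reasoned that C9 would be the electrophilic end and S4 the soft nucleophilic end. The forecaster thought that this pairing would bring the barrier down from that of an unactivated alkyne. The para-chloro substituent was thought to help a little further.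

How far down should the product lie? The forecaster reasoned that two new sigma bonds and an aromatic heterocycle would replace the pi bonds and, mistakenly, the weak nitrogen-sulfur link, which in fact stays as a bond of the new ring. It expected a strongly exothermic step, with the unstable sulfur dipole adding to the drive.

So what does the climb come to? What follows is electronic energy at ωB97M-V/def2-TZVP on geometries from B3LYP-D3(BJ)/def2-SVP in the gas phase wherever nothing else is named, with each barrier counted from the separated molecules. The calculation arrives at a 10.3 kcal/mol barrier in electronic energy above the separated molecules at ωB97M-V/def2-TZVP//B3LYP-D3(BJ)/def2-SVP in the gas phase. The blind forecast of 10.0 kcal/mol for the barrier in electronic energy above the separated molecules at ωB97M-V/def2-TZVP//B3LYP-D3(BJ)/def2-SVP in the gas phase was 0.3 kcal/mol too low, which counts as a hit.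

Which kind of energy is meant? The first entry beside the bare value is a 10.7 kcal/mol barrier in electronic energy with zero-point energy above the separated molecules at ωB97M-V/def2-TZVP//B3LYP-D3(BJ)/def2-SVP in the gas phase. Next stands a 10.5 kcal/mol barrier in enthalpy above the separated molecules at ωB97M-V/def2-TZVP//B3LYP-D3(BJ)/def2-SVP in the gas phase. Free energy then brings a 22.4 kcal/mol barrier in free energy (harmonic, 1 atm) above the separated molecules at ωB97M-V/def2-TZVP//B3LYP-D3(BJ)/def2-SVP in the gas phase. The treatment of low modes after Grimme gives each vibration an entropy between that of a harmonic oscillator and that of a free rotor, closer to the rotor the softer the vibration, while zero-point energy and enthalpy stay harmonic. With that treatment the saddle point has a 23.5 kcal/mol barrier in free energy (low modes after Grimme, 1 atm) above the separated molecules at ωB97M-V/def2-TZVP//B3LYP-D3(BJ)/def2-SVP in the gas phase. Moving to the other standard state gives a 20.6 kcal/mol barrier in free energy (harmonic, 1 M) above the separated molecules at ωB97M-V/def2-TZVP//B3LYP-D3(BJ)/def2-SVP in the gas phase. Its counterpart is a 21.7 kcal/mol barrier in free energy (low modes after Grimme, 1 M) above the separated molecules at ωB97M-V/def2-TZVP//B3LYP-D3(BJ)/def2-SVP in the gas phase.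

What do other levels give on the same geometries? With the saddle point and the minima on both sides kept as optimised at B3LYP-D3(BJ)/def2-SVP, the barrier in electronic energy above the separated molecules in the gas phase comes to 3.2 kcal/mol at B3LYP-D3(BJ)/def2-SVP, 9.2 kcal/mol at B3LYP/6-31G(d), 6.1 kcal/mol at B3LYP-D3(BJ)/def2-TZVP and 10.3 kcal/mol at ωB97M-V/def2-TZVP. Against the geometry's own level, in electronic energy in the gas phase, the change from B3LYP-D3(BJ)/def2-SVP to B3LYP/6-31G(d)//B3LYP-D3(BJ)/def2-SVP raises the barrier, counted from the separated molecules, by 5.9 kcal/mol. The second comparison runs the same way: in electronic energy in the gas phase, the change from B3LYP-D3(BJ)/def2-SVP to B3LYP-D3(BJ)/def2-TZVP//B3LYP-D3(BJ)/def2-SVP raises the barrier, counted from the separated molecules, by 2.9 kcal/mol.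

What does a continuum medium do? Acetonitrile comes first: going from the gas phase to a conductor-like polarizable continuum model of acetonitrile at B3LYP-D3(BJ)/def2-SVP, in electronic energy, raises the barrier, counted from the separated molecules, by 3.0 kcal/mol. Its second model stands beside that: going from the gas phase to the SMD (solvation model based on density) continuum model of acetonitrile at B3LYP-D3(BJ)/def2-SVP, in electronic energy, raises the barrier, counted from the separated molecules, by 3.4 kcal/mol. Toluene is the other medium: going from the gas phase to a conductor-like polarizable continuum model of toluene at B3LYP-D3(BJ)/def2-SVP, in electronic energy, raises the barrier, counted from the separated molecules, by 1.6 kcal/mol. Its second model completes the set: going from the gas phase to the SMD (solvation model based on density) continuum model of toluene at B3LYP-D3(BJ)/def2-SVP, in electronic energy, raises the barrier, counted from the separated molecules, by 2.2 kcal/mol.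

Where does the step lead? The path has a reaction energy in electronic energy between the minima at the two ends of the path at B3LYP-D3(BJ)/def2-SVP in the gas phase that comes to -78.5 kcal/mol. It also has a reaction energy in electronic energy between the minima at the two ends of the path at ωB97M-V/def2-TZVP//B3LYP-D3(BJ)/def2-SVP in the gas phase that comes to -86.4 kcal/mol. The step shows a reaction energy in electronic energy between the separate, relaxed molecules of the two sides at ωB97M-V/def2-TZVP//B3LYP-D3(BJ)/def2-SVP in the gas phase that comes to -93.7 kcal/mol. The blind forecast of -62.0 kcal/mol for the reaction energy in electronic energy between the separate, relaxed molecules of the two sides at ωB97M-V/def2-TZVP//B3LYP-D3(BJ)/def2-SVP in the gas phase was 31.7 kcal/mol too high.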